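`CC(N)[C:2](=[O:6])[CH:5](C)[OH:9]`

Making C2-H5 and O6-H9 and breaking C5-H5 and O9-H9 in `CC(N)[C:2](=[O:6])[CH:5](C)[OH:9]>>CC(N)[CH:2]([OH:6])[C:5](C)=[O:9]`: what is the barrier of this step, where does it stand within its class, and what allowance does a next step of the class need? What changes in this step is this: a carbon-hydrogen bond forms, a hydrogen-oxygen bond forms, a carbon-hydrogen bond breaks, a hydrogen-oxygen bond breaks, a carbon-oxygen single bond becomes a double bond and a carbon-oxygen double bond becomes a single bond; the class of this step holds steps that start from one molecule, taken from two public data sets and computed anew, that share one pattern of such changes with it. The sorting looks at the changing bonds and at which of them share an atom, at nothing beyond in the molecule; the members hold up to 10 non-hydrogen atoms.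

The reactant `CC(N)[C:2](=[O:6])[CH:5](C)[OH:9]` is an open chain of five carbons and carries no formal charge. C2 is a ketone carbon, double-bonded to O6. One neighbour of C2 is a carbon bearing an amino group and a methyl group; the other neighbour is C5. C5 bears a methyl group, H5 and the hydroxyl oxygen O9, and O9 bears H9. One of the two travelling hydrogens starts on carbon, the other on oxygen. C2 takes H5 from C5, and O6 takes H9 from O9. C5-O9 rises to a double bond, and C2-O6 drops to a single bond. At the saddle point the reacting atoms C2, H5, C5, O9, H9 and O6 form a ring of six atoms. What is new in the product `C[C:5](=[O:9])[CH:2]([OH:6])C(C)N` is this: C2 bears the former H5 and a hydroxyl group made of O6 and the former H9, and C5 is a ketone carbon double-bonded to O9.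

Gas phase, electronic energies, barriers from the minimum at the reactant end of the path; the geometries come from B3LYP-D3(BJ)/def2-SVP. 42.1 kcal/mol at M06-2X/def2-TZVP, 41.4 kcal/mol at ωB97M-V/def2-TZVP: this step's barrier moves by -0.7 kcal/mol between the two. The 80 steps of its class computed alike show -0.9 kcal/mol in the median for that change, eight of ten between -1.5 kcal/mol and -0.3 kcal/mol: this step lies inside that span. An estimate for a next step of the class computed alike: its barrier at M06-2X/def2-TZVP and the class's median on top, 0.6 kcal/mol either way, for the barrier at ωB97M-V/def2-TZVP; eight of ten or more of the counted steps bear that out. Left as it stands, this step's 42.1 kcal/mol at M06-2X/def2-TZVP lies 0.7 kcal/mol from its barrier at ωB97M-V/def2-TZVP; adding the median gives 41.2 kcal/mol and leaves 0.2 kcal/mol: within the allowance. This step is itself among the 80 steps counted.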